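Which bonds have to be made and broken in `C[C:3](=[O:4])[SiH2:9]c1ccncc1>>C[C:3][O:4][SiH2:9]c1ccncc1`? Si9-O4 forms and Si9-C3 breaks. C3-O4 drops to a single bond. As drawn, from left to right, this step is a 1,2-shift of silicon from carbon to oxygen in an acylsilane.

What sits at the reacting atoms of the reactant, `C[C:3](=[O:4])[SiH2:9]c1ccncc1`? C3 carries a methyl group, and O4 is bonded to C3 alone, by a double bond. Si9 is bonded to C3, to two hydrogens and to a ring carbon.

What is that ring? It is a pyridine, six atoms with one nitrogen among them, and its point of attachment stands para to that nitrogen.

What does the product, `C[C:3][O:4][SiH2:9]c1ccncc1`, look like at the same atoms? C3 has two bonds, one to the methyl carbon and one to O4, and bears no hydrogen: a carbene carbon. O4 links C3 and Si9. Neither molecule carries a formal charge, and the two are isomers.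

Each barrier stands above the reactant at its lowest located minimum; no structure was relaxed in a solvent model: each such model acts on the gas-phase geometries as they are; barriers are told in electronic energy, at B3LYP-D3(BJ)/def2-SVP. This step has a barrier of 34.9 kcal/mol in the gas phase and one of 35.5 kcal/mol in a conductor-like polarizable continuum model of toluene: the change of medium shifts the barrier by +0.6 kcal/mol. In the class as counted, 105 steps, eight of ten shifts lie from +0.1 kcal/mol to +0.9 kcal/mol, around a median of +0.5 kcal/mol; this step is one of the counted; it lies within that span. Where a further step of this class comes in, its barrier in the gas phase plus 0.5 kcal/mol stands for the one in the conductor-like model of toluene, plus or minus 0.4 kcal/mol, the farthest that the span runs from its median; that margin is on the change of medium alone; with 0.4 kcal/mol of margin on 0.5 kcal/mol, eight cases of ten share the sign of the shift, while its size runs from +0.1 kcal/mol to +0.9 kcal/mol. For the step at hand, 34.9 kcal/mol plus 0.5 kcal/mol gives 35.4 kcal/mol, while the conductor-like model of toluene gives 35.5 kcal/mol; the gap, 0.1 kcal/mol, lies inside the margin; had nothing been added, 0.6 kcal/mol would lie between the two. On the same geometries the more reliable ωB97M-V/def2-TZVP gives this step a gas-phase barrier of 27.1 kcal/mol.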